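Bonds to make and break in `CS[C:8](=[S:4])[O:3][c:1]1cccc(OC(C)=O)c1>>CS[C:8]([S:4][c:1]1cccc(OC(C)=O)c1)=[O:3]`: C1-S4 is new on the product side, and C1-O3 is gone. The step drawn here, read from left to right, is a 1,3 shift of an aryl group from oxygen to sulfur in O-aryl thiono compounds.

Left side first. The reactant is a dithiocarbonate in which C8 is a thiocarbonyl carbon with three partners: a double bond to S4, a single bond to O3, and a single bond to the sulfur of a methylthio group. O3 is the bridging atom, with single bonds to C8 and to C1. S4 is terminal, with C8 as its one partner. C1 is a ring carbon of the aryl group, a benzene ring, and it bears no hydrogen: its three partners are O3 and two ring carbons, each of which carries a hydrogen. The ring has one other substituent, an acetoxy group, which stands meta to C1 and is attached through its ester oxygen.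

Right side. The product is an isomer of the reactant and also a dithiocarbonate, but now C8 is a carbonyl carbon with two sulfur partners, S4 and the methylthio sulfur. S4 is the bridging atom, with single bonds to C8 and to C1. O3 is terminal, with C8 as its one partner. At C8, O3-C8 rises to a double bond and C8-S4 drops to a single bond. Neither side carries a formal charge.

The energies are electronic, in the gas phase; the geometries come from B3LYP-D3(BJ)/def2-SVP and stay the same at both levels; reaction energies are differences between the reactant and the product, each at its lowest located minimum. This step's reaction energy reads -13.1 kcal/mol at B3LYP-D3(BJ)/def2-SVP and -16.0 kcal/mol at B3LYP-D3(BJ)/def2-TZVP: the reaction energy shifts by -2.9 kcal/mol. In this class, with 253 steps counted, the shift has its median at -2.4 kcal/mol; -2.9 kcal/mol to -2.2 kcal/mol holds eight of ten; this step is among those counted and lies at the lower end of that span. Given a further step of the class, take 2.4 kcal/mol off the value at B3LYP-D3(BJ)/def2-SVP, and the result estimates that step's reaction energy at B3LYP-D3(BJ)/def2-TZVP, allowing 0.5 kcal/mol, as far as that span reaches from the median; the margin tells how well the one level can stand in for the other in this class, not how accurate either is. Applied to this step, the rule turns -13.1 kcal/mol into -15.5 kcal/mol (less 2.4 kcal/mol); the calculation at B3LYP-D3(BJ)/def2-TZVP has -16.0 kcal/mol, 0.5 kcal/mol away, inside the margin; if the 2.4 kcal/mol is left out, the gap comes to 2.9 kcal/mol.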